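`C[C:9](=[CH2:8])[C:6](F)=[CH2:3].[CH2:5]=[O:2]`

Two new bonds have to be made between the partners: C8-C5 forms and C3-O2 forms. The four-carbon chain of `C[C:9](=[CH2:8])[C:6](F)=[CH2:3]` runs C8, C9, C6, C3; C9 bears the methyl group and C6 the fluorine. Its two methylene ends, C8 and C3, meet the carbon C5 and the oxygen O2 of `[CH2:5]=[O:2]`. Within the chain, C8-C9 drops to a single bond and C6-C3 drops to a single bond, while C9-C6 rises to a double bond. In the carbonyl partner, C5-O2 drops to a single bond. The product `C[C:9]1=[C:6](F)[CH2:3][O:2][CH2:5][CH2:8]1` is a six-membered ring that holds one oxygen atom and one double bond.

How high is the saddle point of this step, and from which starting point is that height counted? Does the number stay the same when the energy is evaluated again at another level on unchanged geometries? A convention comes before any value: unless something else is named, an energy here is an electronic energy at ωB97M-V/def2-TZVP on geometries from B3LYP-D3(BJ)/def2-SVP in the gas phase, and a barrier is counted from the separated molecules. Under this convention the calculation finds a 24.6 kcal/mol barrier in electronic energy above the separated molecules at ωB97M-V/def2-TZVP//B3LYP-D3(BJ)/def2-SVP in the gas phase.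

Which other starting point does a reaction of two molecules offer for the count? The same saddle point also shows a 25.7 kcal/mol barrier in electronic energy above the complex of the two partners at ωB97M-V/def2-TZVP//B3LYP-D3(BJ)/def2-SVP in the gas phase.

What remains is the level of theory. In the computed comparison, keeping the structures of the saddle point and of the minima on both sides as B3LYP-D3(BJ)/def2-SVP gave them, the barrier in electronic energy above the separated molecules in the gas phase is 18.9 kcal/mol at B3LYP-D3(BJ)/def2-SVP, 23.6 kcal/mol at ωB97X-D/6-311+G(d,p), 22.4 kcal/mol at ωB97X-D/def2-SVP and 24.6 kcal/mol at ωB97M-V/def2-TZVP. Each shift is referred to the level that produced the geometries. For the first of these changes, in electronic energy in the gas phase, the change from B3LYP-D3(BJ)/def2-SVP to ωB97X-D/6-311+G(d,p)//B3LYP-D3(BJ)/def2-SVP raises the barrier, counted from the separated molecules, by 4.7 kcal/mol. For the second, in electronic energy in the gas phase, the change from B3LYP-D3(BJ)/def2-SVP to ωB97X-D/def2-SVP//B3LYP-D3(BJ)/def2-SVP raises the barrier, counted from the separated molecules, by 3.4 kcal/mol.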